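`C[C:7](C)([C:9](=O)O)[C:8](C)(C)[NH2:5]`

Two neighbouring carbons hold the whole story here, so I start by looking at what hangs on them. C7 bears two methyl groups and the carboxyl carbon C9. C8 bears two methyl groups and the amine nitrogen N5. The reaction as drawn is `C[C:7](C)([C:9](=O)O)[C:8](C)(C)[NH2:5]>>C[C:7](C)=[C:8](C)C.O=[C:9](O)[NH2:5]`. On the right stand the alkene `CC(C)=C(C)C` and carbamic acid `NC(=O)O`.

Reading across the arrow, the new bond C9-N5 forms, C7-C9 breaks, C8-N5 breaks, and C7-C8 rises to a double bond. The carboxyl carbon keeps both of its oxygens and ends up on nitrogen. The nitrogen keeps its two hydrogens. C7 and C8 each keep their two methyl groups and become the two alkene carbons. Neither the starting material nor the products contain a ring as drawn. In the transition state, the reacting atoms C7, C8, N5 and C9 form a ring of four atoms.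

From the structures alone one would expect a hard step. The forecaster reasoned that a ring of four reacting atoms would overlap poorly. It reasoned that the methyl groups on C7 and C8 should steady the positive character developing on C8 and make a good alkene. The forecaster concluded that this help would keep the barrier somewhat below what an unsubstituted analogue would need. For the sequence, the nitrogen lone pair closing on the carbonyl carbon should be the easiest motion. The forecaster reasoned that the C9-N5 change would therefore come before the C8-N5 change. The forecaster pictured two stages along the path: nitrogen adding to C9, then the backbone fragmenting. With the addition and the breaking roughly balanced, the transition state should lie centrally.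

Now to the calculation. The level is B3LYP-D3(BJ)/def2-SVP in the gas phase and the energies are given in electronic energy, unless something else is named; a barrier is counted from the minimum at the reactant end of the path. By bond order is meant the Wiberg bond order in the IAO basis.

Near the start of the stretch, the things to look at are the nitrogen and the carboxyl carbon, and the two bonds that have to break. At 1% of the stretch of the path in which the bonds change the electronic energy at B3LYP-D3(BJ)/def2-SVP in the gas phase is 12.3 kcal/mol above the minimum at the reactant end of the path, with C9-N5 at 2.15 Å (bond order 0.14), C7-C9 at 1.55 Å (0.91), C8-N5 at 1.48 Å (0.97).

Where does the top of the climb lie? The transition state comes at 64% of the stretch of the path in which the bonds change. What do the three bonds look like at that point? At 64% of the stretch of the path in which the bonds change the electronic energy at B3LYP-D3(BJ)/def2-SVP in the gas phase is 57.8 kcal/mol above the minimum at the reactant end of the path, with C9-N5 at 1.52 Å (bond order 0.84), C7-C9 at 1.83 Å (0.55), C8-N5 at 2.10 Å (0.34).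

In the calculation, the climb to that point amounts to a barrier of 57.8 kcal/mol in electronic energy above the minimum at the reactant end of the path at B3LYP-D3(BJ)/def2-SVP in the gas phase. Right beside it stands a barrier of 62.4 kcal/mol in electronic energy above the minimum at the reactant end of the path at ωB97M-V/def2-TZVP//B3LYP-D3(BJ)/def2-SVP in the gas phase. The blind forecast of 52.0 kcal/mol for the barrier in electronic energy above the minimum at the reactant end of the path at B3LYP-D3(BJ)/def2-SVP in the gas phase was 5.8 kcal/mol too low.

Now set the three bonds side by side at the saddle point. C9-N5 is further along than C7-C9 at the transition state. At the transition state, C7-C9 is less advanced than C8-N5. The two bonds at nitrogen make the third comparison: at the transition state, C9-N5 and C8-N5 are about equally far along. As to where the saddle point sits, the blind forecast that the transition state would be central holds: judged by how far the bond changes have come, the transition state is central.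

Do the bonds change together or one after the other? Along the path C9-N5 changes before C7-C9. That pair can be followed by the place where each bond reaches its mid-point. C9-N5 reaches half of its change at 37% of the stretch of the path in which the bonds change, and C7-C9 reaches half of its change at 68% of that stretch. On the two bonds at nitrogen, the blind forecast that C9-N5 would change before C8-N5 along the path has the numbers leaning its way: they put C9-N5 slightly ahead, though not by enough on every measure for a firm call. The forecast that the path would run in two stages does not hold: the path has a single stage.

Past the saddle point, look again at the same three bonds. At 99% of the stretch of the path in which the bonds change the electronic energy at B3LYP-D3(BJ)/def2-SVP in the gas phase is 26.3 kcal/mol above the minimum at the reactant end of the path, with C9-N5 at 1.40 Å (bond order 1.07), C7-C9 at 2.41 Å (0.05), C8-N5 at 2.47 Å (0.01). The point at 99% of that stretch is not the path's end: its energy stands 26.9 kcal/mol above the minimum at the product end of the path. The calculation gives a reaction energy in electronic energy between the minima at the two ends of the path at B3LYP-D3(BJ)/def2-SVP in the gas phase that comes to -0.6 kcal/mol. This step's reaction energy is better taken from ωB97M-V/def2-TZVP, which on the same geometries gives +3.8 kcal/mol. In electronic energy the step is therefore uphill, not downhill.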